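Note to self, start with the drawing and the groups around the reacting atoms: `COC(=O)[C:7]1=[C:10](C(F)(F)F)[C@@H:9]2[C:11](F)=[CH:1][C@H:3]1[C:5](=O)[O:6]2>>O=[C:5]=[O:6].COC(=O)[c:7]1[cH:3][cH:1][c:11](F)[cH:9][c:10]1C(F)(F)F`. As drawn, from left to right, this step is a retro-Diels-Alder loss of carbon dioxide from the bicyclic adduct of a 2-pyrone and an alkyne. The reactant has two bridgeheads, C3 and C9, each carrying one hydrogen and linked by three bridges of two atoms each. The drawn molecule therefore holds three six-membered rings, one for each pair of bridges. One bridge is the lactone: C5 is its carbonyl carbon, bound to C3, and O6 is its ring oxygen, bound to C9 and to C5. The second bridge is the C7-C10 double bond. C7 stands next to C3 and bears the methyl ester group, while C10 stands next to C9 and bears the trifluoromethyl group. The third bridge is the C1-C11 double bond. C1 stands next to C3 and carries a hydrogen, while C11 stands next to C9 and carries the fluorine. Both reacting bridgeheads therefore have an alkene carbon on each side. Two bonds break, C3-C5 and C9-O6, and these are the two links that tie the lactone bridge to the bridgeheads. C5 and O6 come away as carbon dioxide, in which O6-C5 rises to a double bond. The six carbons C3, C1, C11, C9, C10 and C7 become a benzene ring, with C3-C1, C3-C7, C11-C9 and C9-C10 gaining double-bond character. C3 and C9 now each bear a hydrogen as their one substituent on that ring. Geometries from B3LYP-D3(BJ)/def2-SVP; on them electronic energies in the gas phase, barriers from the reactant at its lowest located minimum. From B3LYP/def2-SVP to B3LYP-D3(BJ)/def2-SVP this step's barrier goes from 17.1 kcal/mol to 16.7 kcal/mol: by -0.4 kcal/mol. In its class, 357 steps computed alike, the same change comes to -0.4 kcal/mol in the median and to between -0.7 kcal/mol and -0.1 kcal/mol in eight of ten: this step lies inside that span. For a next step of this class computed alike, add the class's median to its barrier at B3LYP/def2-SVP and allow 0.3 kcal/mol either way for the barrier at B3LYP-D3(BJ)/def2-SVP: the sum lay that near in eight of ten or more of the steps counted. Two distances for this step: 0.4 kcal/mol between its barriers at B3LYP/def2-SVP and at B3LYP-D3(BJ)/def2-SVP as they stand, 0.0 kcal/mol once the median is added (16.7 kcal/mol): the latter is within the allowance. This step belongs to the 357 steps counted.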